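On seeing the structures, the forecaster thought of a ketene closing onto an aldehyde to give a β-lactone. I read the drawings for myself before going on. Partner A is `O=[C:3]=[CH:5]Cl`, which bears C3 and C5, and partner B is `COCC[CH:1]=[O:7]`, which bears C1 and O7. Chlorine stands on C5. A methoxyethyl chain stands on C1. The product holds a four-membered ring. Two bonds form, C5-C1 and C3-O7. C5-C3 drops to a single bond. C1-O7 drops to a single bond as well.

Now I retell what the forecaster reasoned. The forecaster reasoned that C3 should be the electrophilic centre, open to attack by O7. It reasoned that C5 should be the nucleophilic end, bonding to C1. The forecaster thought the chlorine should make C3 keener for O7. The forecaster thought the same chlorine should weaken C5 as a nucleophile. The forecaster pictured C3-O7 well formed at the transition state and C5-C1 still long. The methoxyethyl chain was thought to be electronically innocent. The forecaster assumed the aldehyde should get no help from polarization. The forecaster expected a slow thermal reaction with no catalyst present. The forecaster guessed one figure for the barrier from the complex. The forecaster guessed one length for each forming bond. The forecaster concluded that the transition state should be central, with a late oxygen bond balancing an early carbon bond.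

Now I go to the calculation, and I take one question at a time. I settle the geometry before any energy. The path has a single stage. The saddle point carries a single imaginary frequency of 369i cm-1. I split that mode between the two forming bonds. Of the stretching of the two forming bonds in the imaginary mode, C5-C1 makes up 24%, and of the stretching of the two forming bonds in the imaginary mode, C3-O7 makes up 76%.

I take the carbon-carbon bond now. The product has a C5-C1 distance of 1.54 Å at the product end of the path. The transition state has a C5-C1 distance of 2.38 Å at the transition state. The forecast of 2.25 Å for C5-C1 is 0.13 Å shorter than the calculated value and counts as a hit.

I move to the carbon-oxygen bond. The product has a C3-O7 distance of 1.37 Å at the product end of the path. The transition state has a C3-O7 distance of 1.72 Å at the transition state. The forecast of 1.75 Å for C3-O7 is 0.03 Å longer than the calculated value and counts as a hit.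

Lengths are settled, so I turn to bond orders, and the charges are IAO charges and the bond orders are of Wiberg's kind, in the IAO basis, at B3LYP-D3(BJ)/def2-SVP. The forming pair shows a bond order of 0.27 for C5-C1 at the transition state and a bond order of 0.48 for C3-O7. The two drawn double bonds show a bond order of 1.37 for C5-C3 and a bond order of 1.44 for C1-O7. How far has each forming bond come? C5-C1 has covered 28% of the way to its product bond order, and C3-O7 has covered 46% of the way to its product bond order. On average the two forming bonds stand at 37% of their change in bond order. The blind forecast that the transition state would be central does not hold: the saddle point is early.

Now the atoms themselves. I begin with the carbon and oxygen of the new carbon-oxygen bond. The reactant end has C3 with a charge of 0.43 e at the reactant end of the path and O7 with a charge of -0.38 e. The transition state has C3 with a charge of 0.44 e at the transition state and O7 with a charge of -0.36 e. I do the same for the carbon pair. The reactant end has C5 with a charge of -0.38 e at the reactant end of the path and C1 with a charge of 0.28 e. The transition state has C5 with a charge of -0.34 e at the transition state and C1 with a charge of 0.22 e. For the two molecules as wholes, partner B has given up 0.09 e of charge at the transition state, and partner A has taken up 0.09 e of charge at the transition state.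

Energies come last, and the level is ωB97M-V/def2-TZVP//B3LYP-D3(BJ)/def2-SVP in the gas phase and the energies are given in electronic energy, unless something else is named; a barrier is counted from the complex of the two partners. I begin with the cost of shape. The bill opens with 18.9 kcal/mol of electronic energy to distort partner A into its transition-state shape at B3LYP-D3(BJ)/def2-SVP in the gas phase. Next stands 5.4 kcal/mol of electronic energy to distort partner B into its transition-state shape at B3LYP-D3(BJ)/def2-SVP in the gas phase. Against these stands an electronic interaction energy of -15.1 kcal/mol between the two distorted partners at the transition state at B3LYP-D3(BJ)/def2-SVP in the gas phase. The 18.9 kcal/mol of electronic energy to distort partner A, the 5.4 kcal/mol of electronic energy to distort partner B and the electronic interaction energy of -15.1 kcal/mol between them add up to the barrier of 9.2 kcal/mol in electronic energy above the separated molecules at B3LYP-D3(BJ)/def2-SVP in the gas phase. The ring closure comes with a -33.7 kcal/mol reaction energy in electronic energy between the minima at the two ends of the path at ωB97M-V/def2-TZVP//B3LYP-D3(BJ)/def2-SVP in the gas phase. One question remains, the height of the step itself. The calculation arrives at a 21.1 kcal/mol barrier in electronic energy above the complex of the two partners at ωB97M-V/def2-TZVP//B3LYP-D3(BJ)/def2-SVP in the gas phase. The blind forecast of 30.0 kcal/mol for the barrier in electronic energy above the complex of the two partners at ωB97M-V/def2-TZVP//B3LYP-D3(BJ)/def2-SVP in the gas phase lies 8.9 kcal/mol over the calculated value.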